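Question: when the azide `N#Cc1ccc([N:6]=[N+:5]=[N-:4])cc1` adds across the ring double bond of `O=[N+]([O-])[C:2]1=[CH:9]CCC1`, which bonds does each of the two possible orientations make, and how do the two paths compare at their transition states?

Both paths start from these same two molecules and use the same reacting atoms. In the azide, the chain runs N6, N5, N4, and N6 carries a benzene ring with a cyano group para to it. In the partner, C2 bears the nitro group and C9 bears a hydrogen; three methylene groups complete the five-membered carbon ring. On either path, each end of the azide chain takes a new bond to one alkene carbon, and C2-C9 and N5-N6 each drop to a single bond. A second five-membered ring closes, made of N6, N5, N4, C2 and C9, and it shares C2-C9 with the carbon ring. N5 and N4 stay double-bonded as drawn in both products.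

The fork lies in which end of the azide meets which carbon. On the nitro-bearing carbon at substituted nitrogen path, N6-C2 forms and N4-C9 forms: `N#Cc1ccc([N:6]=[N+:5]=[N-:4])cc1.O=[N+]([O-])[C:2]1=[CH:9]CCC1>>N#Cc1ccc([N:6]2[N:5]=[N:4][C@@H:9]3CCC[C@:2]23[N+](=O)[O-])cc1`. Here C2 ends up bonded to the nitrogen that carries the benzene ring. On the nitro-bearing carbon at terminal nitrogen path, N6-C9 forms and N4-C2 forms: `N#Cc1ccc([N:6]=[N+:5]=[N-:4])cc1.O=[N+]([O-])[C:2]1=[CH:9]CCC1>>N#Cc1ccc([N:6]2[N:5]=[N:4][C@:2]3([N+](=O)[O-])CCC[C@H:9]23)cc1`. Here C2 ends up bonded to N4, and C9 to the nitrogen that carries the benzene ring. Three questions stay open. How far have the new bonds come at each transition state? How high is each barrier? How do the two products compare in energy?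

The new bonds need a measure: the charges are IAO charges and the bond orders are of Wiberg's kind, in the IAO basis, at B3LYP-D3(BJ)/def2-SVP. Take the path that joins N6 to C2. N6-C2 has covered 28% of the way to its product bond order at the transition state of the nitro-bearing carbon at substituted nitrogen path, and N4-C9 has covered 42% of the way to its product bond order. Now take the path that joins N6 to C9. N6-C9 has covered 36% of the way to its product bond order at the transition state of the nitro-bearing carbon at terminal nitrogen path, and N4-C2 has covered 32% of the way to its product bond order.

With both transition states described, the question of height comes up. Unless something else is named, an energy here is an electronic energy at ωB97M-V/def2-TZVP on geometries from B3LYP-D3(BJ)/def2-SVP in the gas phase and a barrier is counted from the separated molecules. Set side by side, the barrier in electronic energy above the separated molecules at ωB97M-V/def2-TZVP//B3LYP-D3(BJ)/def2-SVP in the gas phase on the nitro-bearing carbon at substituted nitrogen path, 15.7 kcal/mol, and that on the nitro-bearing carbon at terminal nitrogen path, 15.6 kcal/mol, are about the same. As for the gap between the two, the barrier in electronic energy above the separated molecules at ωB97M-V/def2-TZVP//B3LYP-D3(BJ)/def2-SVP in the gas phase of the nitro-bearing carbon at terminal nitrogen path and that of the nitro-bearing carbon at substituted nitrogen path lie 0.1 kcal/mol apart, which counts as about the same. On the verdict, the nitro-bearing carbon at terminal nitrogen path and the nitro-bearing carbon at substituted nitrogen path lie too close to name a winner.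

What, then, sets the two transition states apart? Within the path that joins N6 to C9, how do the two new bonds stand to each other? At the transition state of the nitro-bearing carbon at terminal nitrogen path, N6-C9 and N4-C2 are about equally far along. Where do the saddle points lie along their paths? In the calculation, the transition state is early in both paths. At the two azide ends, the two paths are about the same in the charge on N6 and the charge on N4, all at the transition state. And the alkene carbons? The path that joins N6 to C2 shows a charge of 0.06 e on C2 at the transition state of the nitro-bearing carbon at substituted nitrogen path and a charge of -0.11 e on C9. The path that joins N6 to C9 shows a charge of 0.02 e on C2 at the transition state of the nitro-bearing carbon at terminal nitrogen path and a charge of -0.07 e on C9.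

How do the closed rings compare? The reaction energy in electronic energy between the separate, relaxed molecules of the two sides at ωB97M-V/def2-TZVP//B3LYP-D3(BJ)/def2-SVP in the gas phase on the nitro-bearing carbon at substituted nitrogen path, -34.3 kcal/mol, and that on the nitro-bearing carbon at terminal nitrogen path, -33.6 kcal/mol, are about the same. A final comparison returns to the barriers: the barrier in electronic energy above the separated molecules at B3LYP-D3(BJ)/def2-SVP in the gas phase on the nitro-bearing carbon at substituted nitrogen path, 8.9 kcal/mol, is lower than that on the nitro-bearing carbon at terminal nitrogen path, 10.3 kcal/mol.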